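A single group separates the two reactions: the diene `[CH2:9]=[CH:5]/[CH:3]=[CH:1]/C` carries a methyl group on C1, and the diene `C=C/C=C/C1CC1` carries a cyclopropyl group on that same carbon. The other reactant in both is `O=C/[CH:6]=[CH:7]/Cl`, with the aldehyde group on C6 and the chlorine on C7. For the methyl member the labelled reaction is `C/[CH:1]=[CH:3]/[CH:5]=[CH2:9].O=C/[CH:6]=[CH:7]/Cl>>C[C@@H:1]1[CH:3]=[CH:5][CH2:9][C@@H:7](Cl)[C@@H:6]1C=O`. Two bonds form, C9-C7 and C1-C6, and a ring of six carbons closes. C5-C3 rises to a double bond, and C3-C1, C9-C5 and C7-C6 each drop to a single bond. The varied group stands directly on C1, an atom that gains a bond, while C9 at the other end of the diene bears hydrogens alone.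

What does the exchange of methyl for cyclopropyl do to the barrier? How far has each new bond come at the transition state, the one at the substituted carbon and the one at the unsubstituted end? How evenly do the two bonds change, and where does the step end?

Throughout, energies are given in electronic energy at ωB97M-V/def2-TZVP//B3LYP-D3(BJ)/def2-SVP in the gas phase, unless something else is named, and a barrier is counted from the separated molecules. The methyl member has a barrier for the methyl member of 16.7 kcal/mol in electronic energy above the separated molecules at ωB97M-V/def2-TZVP//B3LYP-D3(BJ)/def2-SVP in the gas phase. The cyclopropyl member has a barrier for the cyclopropyl member of 15.7 kcal/mol in electronic energy above the separated molecules at ωB97M-V/def2-TZVP//B3LYP-D3(BJ)/def2-SVP in the gas phase. Side by side, the barrier in electronic energy above the separated molecules at ωB97M-V/def2-TZVP//B3LYP-D3(BJ)/def2-SVP in the gas phase of the cyclopropyl member lies 1.1 kcal/mol below that of the methyl member.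

The transition state of each member is endo, with a ring of six reacting atoms, and has the aldehyde group s-cis to the reacting C7-C6 double bond. By bond order is meant the Wiberg bond order in the IAO basis, at B3LYP-D3(BJ)/def2-SVP. The inquiry starts at C1, the carbon that bears the group. C1-C6 at the transition state of the methyl member, 2.54 Å, is shorter than that bond at the transition state of the cyclopropyl member, 2.60 Å. The other new bond joins C9 to C7, at the end of the diene that bears hydrogens alone. Here the two members are about the same in the C9-C7 distance and the mean share of their change in bond order that the two forming bonds have made, all at the transition state.

Which of the two new bonds has come further within each member? C9-C7 at the transition state of the methyl member, 2.05 Å, is shorter than C1-C6, 2.54 Å, and C9-C7 is further along than C1-C6 at the transition state of the methyl member. At the transition state of the cyclopropyl member, C1-C6 is less advanced than C9-C7, and C1-C6 at the transition state of the cyclopropyl member, 2.60 Å, is longer than C9-C7, 2.03 Å. And the balance between the two bonds? The synchronicity at the transition state of the methyl member, 0.63, is larger than that at the transition state of the cyclopropyl member, 0.57. Along the path, the transition state is early in both members. For the end of the step, the reaction energy in electronic energy between the separate, relaxed molecules of the two sides at ωB97M-V/def2-TZVP//B3LYP-D3(BJ)/def2-SVP in the gas phase for the methyl member, -44.0 kcal/mol, and that for the cyclopropyl member, -44.4 kcal/mol, are about the same. For a second pair of barriers, the barrier in electronic energy above the separated molecules at B3LYP-D3(BJ)/def2-SVP in the gas phase for the cyclopropyl member, 8.7 kcal/mol, is lower than that for the methyl member, 9.8 kcal/mol.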